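The reactant `C[c:2]1o[nH:1][c:8](=[O:3])[c:6]1C` is a five-membered ring. N1 carries a hydrogen and sits between the ring oxygen and the carbonyl carbon C8, which bears O3. C2 is bonded to the ring oxygen, to a methyl group and to C6. C6 carries the second methyl group and is joined to C8.

The product `C[C@@:2]1([C:6](C)=[C:8]=[O:3])O[NH:1]1` has a three-membered ring of C2, the ring oxygen and N1. N1-C2 forms and N1-C8 breaks. As drawn, C2-C6 drops to a single bond and C8-C6 rises to a double bond. C8 ends as the middle carbon of a ketene side chain on C2. The reacting atoms N1, C2, C6 and C8 make up a ring of four atoms at the transition state.

What would one expect from these structures alone? The forecaster reasoned that the product would lie high above the reactant, since it was thought to pay for a small ring, a ketene and lost delocalisation. It therefore expected a transition state that would come late on the path. The forecaster argued that the ring should open at the amide bond before nitrogen could swing across the oxygen to its new carbon. It expected the closing of the small ring to continue that same motion, so that the path would run in a single stage. The barrier was expected to be very high, beyond thermally convenient chemistry.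

How are the quantities defined? For the bonds, the bond orders are of Wiberg's kind, in the IAO basis and the charges are IAO charges. For the energies, the level is B3LYP-D3(BJ)/def2-SVP in the gas phase and the energies are given in electronic energy, unless something else is named; a barrier is counted from the minimum at the reactant end of the path.

Where do the two nitrogen-carbon bonds stand near the start of the change? The calculation gives this point on the way up: 26% into the stretch of the path in which the bonds change, the electronic energy at B3LYP-D3(BJ)/def2-SVP in the gas phase stands at 82.9 kcal/mol above the minimum at the reactant end of the path; N1-C2 is 1.77 Å long (bond order 0.30), N1-C8 is 1.64 Å long (0.74).

Where does the top of the path lie? According to the calculation, the transition state comes at 36% of the stretch of the path in which the bonds change. On that position, the blind forecast that the transition state would be late does not hold: judged by how far the bond changes have come, the transition state is central.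

How high is the top? The calculation gives an 86.5 kcal/mol barrier in electronic energy above the minimum at the reactant end of the path at B3LYP-D3(BJ)/def2-SVP in the gas phase. A second level on the same geometry gives an 84.2 kcal/mol barrier in electronic energy above the minimum at the reactant end of the path at ωB97M-V/def2-TZVP//B3LYP-D3(BJ)/def2-SVP in the gas phase. On the height, the blind forecast of 50.0 kcal/mol for the barrier in electronic energy above the minimum at the reactant end of the path at B3LYP-D3(BJ)/def2-SVP in the gas phase came out 36.5 kcal/mol too low.

Which of the two bonds at nitrogen moves when? In the calculation, N1-C2 reaches half of its change at 36% of the stretch of the path in which the bonds change, and N1-C8 reaches half of its change at 48% of that stretch. On the sequence, the blind forecast that N1-C8 would change before N1-C2 along the path has the numbers leaning against it: they put N1-C2 ahead, though not by enough on every measure for a firm call.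

Does the path pause anywhere between the two changes? On its course, the forecast that the path would run in one stage holds: along the path the bonds change in one stage.

What remains is the product end, where the thing to look at is the distance between N1 and the ketene carbon and the length of the new ring bond. There the calculation finds that 98% into the stretch of the path in which the bonds change, the electronic energy at B3LYP-D3(BJ)/def2-SVP in the gas phase stands at 57.7 kcal/mol above the minimum at the reactant end of the path; N1-C2 is 1.44 Å long (bond order 0.95), N1-C8 is 2.25 Å long (0.11).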